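Start with what is drawn. `COC(=O)[N:1]=[N+:2]=[N-:8]` has the ester group on N1, then N2 in the middle of the chain, then the bare end N8. `CCOC[C:6]#[CH:9]` has the ethoxymethyl group on C6, and C9 holds just a hydrogen. So each partner has one end that bears a group and one end that bears none, and the two can meet in two ways.

One way puts the substituted carbon at terminal nitrogen: `COC(=O)[N:1]=[N+:2]=[N-:8].CCOC[C:6]#[CH:9]>>CCOC[c:6]1[n:8][n:2][n:1](C(=O)OC)[cH:9]1`. There N1-C9 forms, N8-C6 forms, and the product is `CCOC[c:6]1[cH:9][n:1](C(=O)OC)[n:2][n:8]1`. In that ring C9 stands between N1 with its ester group and C6 with its ethoxymethyl group. The other way puts the substituted carbon at substituted nitrogen: N1-C6 forms, N8-C9 forms, and the product is `CCOC[c:6]1[cH:9][n:8][n:2][n:1]1C(=O)OC`. In that ring N1 and C6 are neighbours, each with its group. Both products are rings of five atoms, three of them nitrogen.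

From these structures the forecaster reasoned that the ester group on N1 would make the azide an electron-poor partner. It reasoned that the filled orbital of the alkyne would meet the empty orbital of the azide. The forecaster mistakenly expected the empty orbital to be concentrated on N1, though in an azide it is larger on the terminal nitrogen, N8, and expected the large lobe of the filled orbital to sit on C9. Matching those lobes as the forecaster placed them should join N1 to C9 and N8 to C6. The forecaster argued that the alternative would bring the two substituents onto neighbouring ring atoms, and that they would get in each other's way. The forecaster expected that the path with the substituted carbon at terminal nitrogen would have the lower barrier.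

The setting, unless another is named: electronic energy, ωB97M-V/def2-TZVP//B3LYP-D3(BJ)/def2-SVP, the gas phase, with a barrier measured from the separated molecules. The blind forecast that the substituted carbon at terminal nitrogen path would have the lower barrier does not hold: the barrier in electronic energy above the separated molecules at ωB97M-V/def2-TZVP//B3LYP-D3(BJ)/def2-SVP in the gas phase on the substituted carbon at terminal nitrogen path, 20.5 kcal/mol, and that on the substituted carbon at substituted nitrogen path, 20.9 kcal/mol, are about the same.

Now each transition state, bond by bond. By bond order is meant the Wiberg bond order in the IAO basis, at B3LYP-D3(BJ)/def2-SVP. Look at the new bonds one by one: N1-C9 has made 22% of its change in bond order at the transition state of the substituted carbon at terminal nitrogen path, and N8-C6 has made 23% of its change in bond order. N8-C6 and N1-C9 are about equally far along at the transition state of the substituted carbon at terminal nitrogen path. Along this path the computed order of N2-N8 goes down, and that of C9-C6 goes down as well.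

On the other branch the reacting atoms form a ring of five atoms at the transition state. Its new bonds: N1-C6 has made 19% of its change in bond order at the transition state of the substituted carbon at substituted nitrogen path, and N8-C9 has made 25% of its change in bond order. Along it the computed orders of N1-N2, N2-N8 and C6-C9 go down.

Where do the two transition states sit on their paths? The transition state is early in both paths. Side by side, the mean share of their change in bond order that the two forming bonds have made at the transition state of the substituted carbon at terminal nitrogen path, 23%, and that at the transition state of the substituted carbon at substituted nitrogen path, 22%, are about the same. The balance between the new bonds comes next: the synchronicity at the transition state of the substituted carbon at terminal nitrogen path, 0.97, is larger than that at the transition state of the substituted carbon at substituted nitrogen path, 0.87.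

Back to the gap between the barriers. The barrier in electronic energy above the separated molecules at ωB97M-V/def2-TZVP//B3LYP-D3(BJ)/def2-SVP in the gas phase of the substituted carbon at substituted nitrogen path and that of the substituted carbon at terminal nitrogen path lie 0.4 kcal/mol apart, which counts as about the same. The substituted carbon at terminal nitrogen path and the substituted carbon at substituted nitrogen path lie too close to name a winner.

What of the products, counted from the starting molecules? The reaction energy in electronic energy between the separate, relaxed molecules of the two sides at ωB97M-V/def2-TZVP//B3LYP-D3(BJ)/def2-SVP in the gas phase on the substituted carbon at substituted nitrogen path, -66.2 kcal/mol, is higher than that on the substituted carbon at terminal nitrogen path, -68.7 kcal/mol. A second look at the barriers comes from the geometry calculations: the barrier in electronic energy above the separated molecules at B3LYP-D3(BJ)/def2-SVP in the gas phase on the substituted carbon at terminal nitrogen path, 13.5 kcal/mol, and that on the substituted carbon at substituted nitrogen path, 13.5 kcal/mol, are about the same.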